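`N#Cc1ccc([CH2:6]/[CH:7]=[CH:1]\[CH:11]=[CH:2]/[CH:4]=[CH2:8])cc1>>N#Cc1ccc(/[CH:6]=[CH:7]/[CH:1]=[CH:11]\[CH:2]=[CH:4]/[CH3:8])cc1`

`CC(C)(C)[CH2:6]/[CH:7]=[CH:1]\[CH:11]=[CH:2]/[CH:4]=[CH2:8]>>CC(C)(C)/[CH:6]=[CH:7]/[CH:1]=[CH:11]\[CH:2]=[CH:4]/[CH3:8]`

Read from left to right, both reactions drawn here are of one class: each is a [1,7]-sigmatropic hydrogen shift.

The single change between the two structures is the group on C6: a 4-cyanophenyl ring in the 4-cyanophenyl member, a tert-butyl group in the tert-butyl member. Each reactant is an open-chain triene built on seven carbons, in the sequence C6, C7, C1, C11, C2, C4, C8. C6 is a methylene carbon that carries the varied group, the hydrogen named H6 and a second hydrogen; C8 is the terminal methylene end. The double bonds of the reactants lie at C7-C1, C11-C2 and C4-C8. In both members the H6-C6 bond breaks and the H6-C8 bond forms, and H6 ends on the opposite end of the chain. Along the chain, C6-C7, C1-C11 and C2-C4 each rise to a double bond, while C7-C1, C11-C2 and C4-C8 each drop to a single bond. The varied group sits directly on a reacting atom: C6 is the carbon whose bond to H6 breaks. In the 4-cyanophenyl member, C6 is joined to a ring carbon, and the cyano group stands para to that carbon; in the tert-butyl member, C6 is joined to a quaternary carbon bearing three methyl groups. Each product is again an open-chain triene, with its double bonds at C6-C7, C1-C11 and C2-C4; C8 is a methyl end, and the varied group stands on the doubly bonded C6.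

The zero of both barriers is the reactant at its lowest located minimum; the barriers are given in electronic energy, in the gas phase; no structure is optimised anew for either level: the geometries are those of B3LYP-D3(BJ)/def2-SVP; gaps of 1.0 kcal/mol or less are left uncalled.

For the 4-cyanophenyl member the barrier at B3LYP-D3(BJ)/def2-SVP is 17.9 kcal/mol, for the tert-butyl member it is 21.4 kcal/mol; the 4-cyanophenyl member's is the lower by 3.5 kcal/mol.

At ωB97M-V/def2-TZVP the calculation gives 24.9 kcal/mol for the 4-cyanophenyl member and 27.5 kcal/mol for the tert-butyl member; between the two lies a gap of 2.6 kcal/mol, the 4-cyanophenyl member being the lower.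

The 4-cyanophenyl member's barrier moves by +7.0 kcal/mol from B3LYP-D3(BJ)/def2-SVP to ωB97M-V/def2-TZVP, the tert-butyl member's by +6.1 kcal/mol; the gap between the two, counted as the tert-butyl member's barrier less the 4-cyanophenyl member's, changes from +3.5 kcal/mol to +2.6 kcal/mol, by 0.9 kcal/mol.

With 165 pairs of 68 reactions of this class counted, a barrier's move has a median size of 6.2 kcal/mol, a gap's move one of 0.5 kcal/mol, and eight of ten gaps move by no more than 0.8 kcal/mol; of the 103 pairs whose gap is called at B3LYP-D3(BJ)/def2-SVP, the order at ωB97M-V/def2-TZVP is the same in 80, the reverse in none and too close to call in 23; this pair is among those counted.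

Where a further pair of the class comes in, the gap at ωB97M-V/def2-TZVP is usually found within 0.8 kcal/mol of the gap at B3LYP-D3(BJ)/def2-SVP; against a gap's 0.5 kcal/mol, a barrier's own median move is 6.2 kcal/mol: twice as much or more; these numbers leave aside how near either level comes to the truth.

This pair's own move of the gap, 0.9 kcal/mol, lies beyond the 0.8 kcal/mol that covers eight cases of ten; the order of the two holds, with the 4-cyanophenyl member the lower at B3LYP-D3(BJ)/def2-SVP as at ωB97M-V/def2-TZVP.

How often such an estimate holds was counted on some computed cases of the class; for further cases it may hold less often.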